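`C[C:3](=[O:8])/[CH:6]=[CH:5]\[O:1][CH:7]=O>>C/[C:3]([O:8][CH:7]=O)=[CH:6]/[CH:5]=[O:1]`

`C[C:3](=[O:8])/[CH:6]=[CH:5]\[O:1][C:7](=O)C1CC1>>C/[C:3]([O:8][C:7](=O)C1CC1)=[CH:6]/[CH:5]=[O:1]`

As drawn, from left to right, either reaction is a 1,5-shift of an acyl group between the two oxygens of an enol ester of a 1,3-dicarbonyl compound.

One group separates the two structures: the substituent on C7, a hydrogen atom in the hydrogen member and a cyclopropyl group in the cyclopropyl member. C7 is itself a reacting atom, and the group sits directly on it. The rest of the drawing is common to both members. In each reactant, C3 carries a methyl group and a double bond to O8, which makes a ketone carbonyl, and a single bond joins C3 to C6. A double bond links C6 to C5, and C5 holds O1, the enol oxygen. O1 bears the acyl group through C7, whose own carbonyl oxygen takes no part in the bond changes as drawn. In both reactions, O8-C7 forms and O1-C7 breaks, and C7 thereby passes from O1 to O8. In the same step, C3-C6 rises to a double bond and C5-O1 rises to a double bond, whereas O8-C3 drops to a single bond and C6-C5 drops to a single bond. In each product, C3 bears the methyl group, O8 and a double bond to C6, and C5 is an aldehyde carbon.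

One set of geometries, from B3LYP-D3(BJ)/def2-SVP, serves both levels; all barriers here are electronic energies in the gas phase; for either member a barrier is the height above the reactant at its lowest located minimum; which barrier is the lower is said only for gaps over 1.0 kcal/mol. The hydrogen member's barrier stands at 18.1 kcal/mol and the cyclopropyl member's at 22.1 kcal/mol at M06-2X/def2-TZVP, a gap of 4.0 kcal/mol with the hydrogen member as the lower. At ωB97M-V/def2-TZVP the barrier is 15.9 kcal/mol for the hydrogen member and 19.3 kcal/mol for the cyclopropyl member; between the two lies a gap of 3.4 kcal/mol, the hydrogen member being the lower. Between M06-2X/def2-TZVP and ωB97M-V/def2-TZVP the two barriers move by -2.2 kcal/mol (the hydrogen member) and -2.8 kcal/mol (the cyclopropyl member); the cyclopropyl member's barrier less the hydrogen member's makes a gap of +4.0 kcal/mol before the change and of +3.4 kcal/mol after, a move of 0.6 kcal/mol. For the 311 pairs counted in this class, which 235 reactions make up, a barrier's move has a median size of 2.3 kcal/mol, a gap's move one of 0.2 kcal/mol, and eight of ten gaps move by no more than 0.4 kcal/mol; of the 170 pairs whose gap is called at M06-2X/def2-TZVP, the order at ωB97M-V/def2-TZVP is the same in 158, the reverse in none and too close to call in 12; this pair is one of those counted. When a further pair of the class is taken up, the gap at ωB97M-V/def2-TZVP is usually found within 0.4 kcal/mol of the gap at M06-2X/def2-TZVP; a single barrier is another matter: its median move, 2.3 kcal/mol, is at least twice the gap's, 0.2 kcal/mol; what is counted is what the change of level does to a pair's gap, not the error of either level. The gap of this pair moves by 0.6 kcal/mol, which lies beyond the 0.4 kcal/mol that covers eight cases of ten; the order of the two holds, with the hydrogen member the lower at M06-2X/def2-TZVP as at ωB97M-V/def2-TZVP.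

How often such an estimate holds was counted on some computed cases of the class; for further cases it may hold less often.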